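Let us put the step on the board, `COc1ccc([C:5]2=[CH:3][C:8](=O)[C@H:4]2C#N)cc1>>COc1ccc(/[C:5]([CH:3]=[C:8]=O)=[CH:4]\C#N)cc1`, and begin with the bonds: C8-C4 is the one that has to break. Three more change along with it: C8-C3 rises to a double bond, C5-C4 rises to a double bond, and C3-C5 drops to a single bond. No atom here takes on a new partner.

Now we read the two sides slowly. On the left we have a ring of four carbons, one of them a carbonyl carbon. One ring carbon carries a cyano group, and another carries a benzene ring with a methoxy group opposite the point of attachment. On the right that ring of four is gone, and we have an open chain. C8 now stands at the end of the chain with its oxygen, and the cyano group sits on C4, which is the end of the other arm. As drawn, from left to right, this step is an electrocyclic ring opening of a cyclobutenone to a vinylketene.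

Three questions go up on the board. How high is the climb from the ring to the saddle point? How far does that number move when the same geometries go to other levels? And where does the step end in energy, relative to where it began?

We need a convention before any number: unless something else is named, an energy here is an electronic energy at ωB97M-V/def2-TZVP on geometries from B3LYP-D3(BJ)/def2-SVP in the gas phase, and a barrier is counted from the minimum at the reactant end of the path. For this step the calculation arrives at a barrier in electronic energy above the minimum at the reactant end of the path at ωB97M-V/def2-TZVP//B3LYP-D3(BJ)/def2-SVP in the gas phase that comes to 21.2 kcal/mol.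

Now we hold the structures still and change only the method. Keeping the structures of the saddle point and of the minima on both sides as B3LYP-D3(BJ)/def2-SVP gave them, the barrier in electronic energy above the minimum at the reactant end of the path in the gas phase is 17.5 kcal/mol at B3LYP-D3(BJ)/def2-SVP, 18.3 kcal/mol at B3LYP/6-31G(d), 19.2 kcal/mol at PBE0-D3(BJ)/def2-TZVP and 21.2 kcal/mol at ωB97M-V/def2-TZVP. We then line these up against the energies from the method that supplied the geometries. Take one pair: in electronic energy in the gas phase, the change from B3LYP-D3(BJ)/def2-SVP to B3LYP/6-31G(d)//B3LYP-D3(BJ)/def2-SVP moves the barrier, counted from the minimum at the reactant end of the path, by 0.8 kcal/mol, which counts as about the same. Beside it, in electronic energy in the gas phase, the change from B3LYP-D3(BJ)/def2-SVP to PBE0-D3(BJ)/def2-TZVP//B3LYP-D3(BJ)/def2-SVP raises the barrier, counted from the minimum at the reactant end of the path, by 1.7 kcal/mol.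

That leaves the last question, the far end of the path. The step has a reaction energy of -0.7 kcal/mol in electronic energy between the minima at the two ends of the path at ωB97M-V/def2-TZVP//B3LYP-D3(BJ)/def2-SVP in the gas phase. The geometry's own method gives a reaction energy of -2.4 kcal/mol in electronic energy between the minima at the two ends of the path at B3LYP-D3(BJ)/def2-SVP in the gas phase.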